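`O=C(N(C[CH:9]=[CH2:7])c1[c:4]c(cc(C2NCCN=2)c1)C1NCCN=1)Nc1cc(C2NCCN=2)cc(c1)C1NCCN=1`

On the board we have an allyl group on a urea nitrogen, and the aryl ring on that same nitrogen carries the radical at C4: `O=C(N(C[CH:9]=[CH2:7])c1[c:4]c(cc(C2NCCN=2)c1)C1NCCN=1)Nc1cc(C2NCCN=2)cc(c1)C1NCCN=1>>c1(cc(C2=NCCN2)cc2N(C[CH:9][CH2:7][c:4]21)C(Nc1cc(cc(c1)C1=NCCN1)C1=NCCN1)=O)C1NCCN=1`. C4 has the ring carbon bearing that nitrogen on one side and a ring carbon bearing an imidazoline ring on the other. In the allyl group, C9 is double-bonded to the terminal carbon C7. One bond has to form, C7-C4, and C7-C9 drops to a single bond, which puts the radical on C9. What happens here is a closure of a six-membered ring by an aryl radical onto an allyl group.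

What can we draw from the structures alone? The forecaster reasoned that an aryl radical would be very reactive. It expected a strongly exothermic closure, with a weak pi bond traded for a strong carbon-carbon bond. The forecaster reasoned that the transition state would be early, with a long forming bond. The forecaster thought the tether would add some cost, because the allyl chain would have to fold to bring C7 to the radical orbital. The partly planar urea nitrogen should stiffen that tether. The imidazoline ring next to C4 should change the barrier only slightly. The forecaster concluded that the barrier would sit somewhat above that of a simple intermolecular addition.

Now the geometry. The alkene of the reactant shows C7-C9 of length 1.32 Å at the path's reactant end. The transition state has C7-C4 at 2.35 Å in the transition state, beside C7-C9 of length 1.34 Å in the transition state. For the forming bond, the forecast of 2.32 Å for C7-C4 turned out 0.03 Å too short. The product shows C7-C4 of length 1.51 Å at the path's product end and C7-C9 measuring 1.49 Å at the path's product end.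

How high is the climb? Gas-phase electronic energy is meant, measured from the minimum on the reactant side. OrbMol v2 (a neural network potential) produced both geometries and energies. The calculation returns a 3.2 kcal/mol barrier. The blind forecast of 7.0 kcal/mol for the barrier ended up 3.8 kcal/mol too high. Across the whole step we get a reaction energy of -39.3 kcal/mol, from one end of the path to the other. The path was traced from a single initial conformer. The potential imitates ωB97M-V with def2-TZVPD.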